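Take the step as drawn: `Fc1cc(F)cc(-c2cccc([C:4]3=[CH:7][C:3](=[O:6])[C:10](=[O:8])[O:2]3)c2)c1>>Fc1cc(F)cc(-c2cccc([C:4]([CH:7]=[C:3]=[O:6])=[O:2])c2)c1.[C-:10]#[O+:8]`. When I look at a drawing like this, I start with what sits on the ring. The starting material is a five-membered ring of four carbons and one oxygen, and it has two carbonyl groups side by side. C3 carries O6, C10 carries O8, and C3 is bonded to C10. C10 is also bonded to the ring oxygen O2, so C10 is the carbonyl carbon of a cyclic ester, while C3 is a ketone carbon. On the other side of O2 stands C4, which carries the one substituent on the ring: a phenyl ring. That phenyl ring bears, meta to C4, a second phenyl ring with two fluorines on it. C4 is double-bonded to C7, the one ring carbon with a hydrogen.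

Now the product side. C10 departs with O8 as carbon monoxide, so O2-C10 and C10-C3 break. Two bonds break and none form. The ring is gone, and an open chain is left, with its atoms still linked in the order O2, C4, C7, C3, O6. Reading along that chain, O2-C4 rises to a double bond, C7-C4 drops to a single bond, and C3-C7 rises to a double bond. C4 is now a ketone carbon that still holds the aryl group, and C3 with O6 forms a ketene end. No bond in the aryl part changes. How high is the saddle point between this ring and the open chain?

Energies are electronic, at B3LYP-D3(BJ)/def2-SVP; the barrier is counted from the minimum at the reactant end of the path; each number in a solvent rests on single points at the gas-phase geometries and is set against the gas phase; 0.5 kcal/mol or less counts as about the same. For this step the calculation arrives at a barrier of 28.2 kcal/mol in the gas phase. With the conductor-like model, acetonitrile raises the barrier by 3.5 kcal/mol; toluene raises it by 1.9 kcal/mol. With SMD, acetonitrile raises the barrier by 4.7 kcal/mol; toluene raises it by 3.0 kcal/mol. The two continuum models part most for acetonitrile: SMD gives a barrier 1.2 kcal/mol higher than the conductor-like model. Charges are IAO charges. The labelled atoms are the ring atoms C4, C7, C3, C10 and O2 and the carbonyl oxygens O6 and O8; at them O2-C10 and C10-C3 break, O2-C4 rises to a double bond, C3-C7 rises to a double bond, C7-C4 drops to a single bond, C10-O8 rises to a triple bond, and O6-C3 is drawn double on both sides. The labelled atoms bear about as much charge, whatever its sign, at the transition state as at the reactant end of the path. In every 100 steps computed alike whose labelled atoms bear about as much charge, signs aside, at the transition state, acetonitrile in the conductor-like model lowers the barrier in 46, raises it in 18 and leaves it about the same in 36: this step belongs to the 18 with the higher barrier; in SMD acetonitrile raises this step's barrier.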